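`COC(OC)/[C:8](C)=[S+:5]/[O-:9].FC(F)(F)[C:7]#[C:3]C(F)(F)F>>COC(OC)[C@:8]1(C)[S:5][O:9][C:3](C(F)(F)F)=[C:7]1C(F)(F)F`

`C/[C:8](c1ccc([N+](=O)[O-])cc1)=[S+:5]\[O-:9].FC(F)(F)[C:7]#[C:3]C(F)(F)F>>C[C@:8]1(c2ccc([N+](=O)[O-])cc2)[S:5][O:9][C:3](C(F)(F)F)=[C:7]1C(F)(F)F`

The pair shown is made of two reactions of a single class: from left to right as drawn, a 1,3-dipolar cycloaddition of a sulfine (a thiocarbonyl oxide) to an alkyne each time.

Both the dimethoxymethyl member and the 4-nitrophenyl member start from the same alkyne, `FC(F)(F)[C:7]#[C:3]C(F)(F)F`, with a trifluoromethyl group on each of C7 and C3. Each also has a sulfine on the left-hand side: C8 carries a methyl group and is double-bonded to S5, and S5 is bonded to O9, with a formal plus charge on S5 and a formal minus charge on O9. The sulfine of the dimethoxymethyl member is `COC(OC)/C(C)=[S+]/[O-]`; that of the 4-nitrophenyl member is `C/C(=[S+]\[O-])c1ccc([N+](=O)[O-])cc1`.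

The right-hand side of each reaction is one molecule, `COC(OC)[C@:8]1(C)[S:5][O:9][C:3](C(F)(F)F)=[C:7]1C(F)(F)F` for the dimethoxymethyl member and `C[C@:8]1(c2ccc([N+](=O)[O-])cc2)[S:5][O:9][C:3](C(F)(F)F)=[C:7]1C(F)(F)F` for the 4-nitrophenyl member. Each holds a five-membered ring of C8, S5, O9, C3 and C7. Two new bonds appear there: C8-C7 forms and O9-C3 forms. C8-S5 drops to a single bond, and the C7-C3 triple bond is drawn as a double bond. Both formal charges are gone.

The one changed group sits directly on C8, an atom whose bonds change, on both sides of each reaction. In the dimethoxymethyl member, C8 is bonded to a carbon bearing two methoxy groups. In the 4-nitrophenyl member, C8 is bonded to a benzene ring, and the nitro group stands at the ring position opposite that attachment.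

Gas phase and electronic energy are common to the four reaction energies; at neither level is a structure relaxed again: reactants and products stand as optimised at B3LYP-D3(BJ)/def2-SVP; both reaction energies are defined alike: the difference between the separate, relaxed molecules of the two sides, with the left-hand side subtracted; which member has the lower, that is the more negative, reaction energy is said only for differences above 1.0 kcal/mol.

For the reaction energy at B3LYP-D3(BJ)/def2-SVP the calculation returns -69.9 kcal/mol for the dimethoxymethyl member and -63.1 kcal/mol for the 4-nitrophenyl member: a difference of 6.8 kcal/mol, and the dimethoxymethyl member lies lower.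

The dimethoxymethyl member has a reaction energy of -47.1 kcal/mol at B3LYP-D3(BJ)/def2-TZVP, the 4-nitrophenyl member one of -42.6 kcal/mol: a difference of 4.5 kcal/mol, and the dimethoxymethyl member lies lower.

The 4-nitrophenyl member's reaction energy less the dimethoxymethyl member's equals the energy of an exchange on paper, in which the 4-nitrophenyl member's reaction runs forwards and the dimethoxymethyl member's backwards.

From B3LYP-D3(BJ)/def2-SVP to B3LYP-D3(BJ)/def2-TZVP, +22.8 kcal/mol is the shift of the dimethoxymethyl member's reaction energy and +20.5 kcal/mol that of the 4-nitrophenyl member's; the difference was +6.8 kcal/mol and becomes +4.5 kcal/mol: a change of 2.3 kcal/mol.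

Within the class (566 counted pairs from 461 reactions), by size, reaction energies shift by 18.9 kcal/mol in the median and differences change by 0.6 kcal/mol; eight in ten differences change by no more than 1.3 kcal/mol; 435 pairs can be ranked at B3LYP-D3(BJ)/def2-SVP, and at B3LYP-D3(BJ)/def2-TZVP the ranking is unchanged in 389, reversed in none and lost, as too close, in 46; this pair is part of that count.

Looking ahead to the next pair of this class, carry the difference at B3LYP-D3(BJ)/def2-SVP over unchanged; eight times out of ten the difference at B3LYP-D3(BJ)/def2-TZVP lies within 1.3 kcal/mol of that; in 389 of the 435 ranked pairs the lower member stays the same; single reaction energies are shifted at least twice as much, 18.9 kcal/mol against 0.6 kcal/mol in the median; the counts compare one setting with the other and give no verdict on either level.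

The rule, applied to this pair, misses by 2.3 kcal/mol, outside the 1.3 kcal/mol allowed; and the dimethoxymethyl member keeps the lower reaction energy from B3LYP-D3(BJ)/def2-SVP to B3LYP-D3(BJ)/def2-TZVP.

How often such an estimate holds was counted on some computed cases of the class; for further cases it may hold less often.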